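Notes to self on one pair of ring closures. The molecule `[CH2-:2]/[N+:4](C)=[CH:3]/[C:5](C)=O` has an acetyl group on C3, a methyl group on N4 and a bare methylene end at C2. Its partner in the methoxy member is `[CH:7]#[C:8]OC`, and in the isopropyl member `[CH:7]#[C:8]C(C)C`: a terminal alkyne each time, with C7 as the end that bears hydrogen and C8 as the carbon that bears the group. The step as drawn, here for the methoxy member, is `C/[N+:4]([CH2-:2])=[CH:3]\[C:5](C)=O.CO[C:8]#[CH:7]>>CO[C:8]1=[CH:7][CH2:2][N:4](C)[C@@H:3]1[C:5](C)=O`. Two bonds form, C3-C8 and C2-C7, and C8-C7 drops to a double bond while C3-N4 drops to a single bond. The product, `COC1=CCN(C)[C@@H]1C(C)=O`, has a five-membered ring with one nitrogen in it.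

The one change sits right on a reacting atom: C8 takes a new bond and also carries the varied group. C3, the other end of that new bond, carries the acetyl group.

The forecaster reasoned that the acetyl group would make C2 the nucleophilic end of the ylide and C3 the electrophilic end, which is probably the wrong way round, as that group makes C3 enolate-like and leaves C2 iminium-like. It expected the methoxy group to donate into the triple bond and to make C7 the nucleophilic end and C8 the electrophilic end. On the forecaster's premise, each new bond would then join two ends of like polarity, and the forecaster judged that a mismatch. The isopropyl group should leave the alkyne electronically neutral. The forecaster concluded that the isopropyl member would have the lower barrier, and it guessed a size for the gap.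

Unless something else is named, barriers are counted from the separated molecules and given in electronic energy, in the gas phase, at ωB97M-V/def2-TZVP//B3LYP-D3(BJ)/def2-SVP. The blind forecast that the isopropyl member would have the lower barrier does not hold: the barrier in electronic energy above the separated molecules at ωB97M-V/def2-TZVP//B3LYP-D3(BJ)/def2-SVP in the gas phase for the methoxy member, 3.5 kcal/mol, is lower than that for the isopropyl member, 5.0 kcal/mol. For the size, the blind forecast of 2.0 kcal/mol for the gap by which the isopropyl member would lie below the other, both barriers taken in electronic energy above the separated molecules at ωB97M-V/def2-TZVP//B3LYP-D3(BJ)/def2-SVP in the gas phase, came out 3.5 kcal/mol too large. In the calculation, the barrier in electronic energy above the separated molecules at ωB97M-V/def2-TZVP//B3LYP-D3(BJ)/def2-SVP in the gas phase of the isopropyl member lies 1.5 kcal/mol above that of the methoxy member.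

Now the transition states. The bond to ask about next is C3-C8, on the atom with the varied group. C3-C8 at the transition state of the methoxy member, 2.42 Å, is shorter than that bond at the transition state of the isopropyl member, 2.59 Å. The other new bond is C2-C7. C2-C7 at the transition state of the isopropyl member, 2.24 Å, is shorter than that bond at the transition state of the methoxy member, 2.44 Å. Inside the methoxy member, C3-C8 at the transition state of the methoxy member, 2.42 Å, and C2-C7, 2.44 Å, are about the same. Inside the isopropyl member, C3-C8 at the transition state of the isopropyl member, 2.59 Å, is longer than C2-C7, 2.24 Å.

A note on the scale: bond orders are Wiberg bond orders in the IAO basis, at B3LYP-D3(BJ)/def2-SVP. Progress next: the mean share of their change in bond order that the two forming bonds have made at the transition state of the methoxy member, 21%, and that at the transition state of the isopropyl member, 25%, are about the same. The transition state is early in both members. Bond by bond, at the transition state of the methoxy member, C2-C7 and C3-C8 are about equally far along. On evenness, the synchronicity at the transition state of the isopropyl member, 0.79, is smaller than that at the transition state of the methoxy member, 0.98.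

At the end of the path, the reaction energy in electronic energy between the separate, relaxed molecules of the two sides at ωB97M-V/def2-TZVP//B3LYP-D3(BJ)/def2-SVP in the gas phase for the isopropyl member, -75.8 kcal/mol, is higher than that for the methoxy member, -83.6 kcal/mol. One more comparison of barriers: the barrier in electronic energy above the separated molecules at B3LYP-D3(BJ)/def2-SVP in the gas phase for the methoxy member, 0.8 kcal/mol, and that for the isopropyl member, 1.2 kcal/mol, are about the same.

Which distance at the transition state goes with the barrier in this pair?

In this pair the lower barrier in electronic energy above the separated molecules at ωB97M-V/def2-TZVP//B3LYP-D3(BJ)/def2-SVP in the gas phase goes with the shorter C3-C8 distance at the transition state.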